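In `C[N-:3][N+:4]#[C:9]C(F)(F)F`, a methyl group sits on N3 and a trifluoromethyl group on C9; in `C[C@@H](C(F)(F)F)[CH:2]=[O:6]`, C2 carries one hydrogen and a side-chain carbon that bears a methyl group, a trifluoromethyl group and a hydrogen. Written as one equation, the reaction is `C[N-:3][N+:4]#[C:9]C(F)(F)F.C[C@@H](C(F)(F)F)[CH:2]=[O:6]>>C[C@@H](C(F)(F)F)[C@@H:2]1[N:3](C)[N:4]=[C:9](C(F)(F)F)[O:6]1`. As drawn, from left to right, this step is a 1,3-dipolar cycloaddition of a nitrile imine to a carbonyl group.

The nitrile imine is a chain of three heavy atoms, N3, N4 and C9. N3 has a formal negative charge and a single bond to N4; N4 has a formal positive charge and a triple bond to C9. The second molecule is an aldehyde, in which C2 and O6 are joined by a double bond, the one multiple bond in that molecule. Each end of the chain bonds to one end of the carbonyl group: N3 bonds to C2, and C9 bonds to O6. N3-C2 is a new bond, and C9-O6 is a new bond. C9-N4 drops to a double bond, and O6-C2 drops to a single bond. No bond breaks. At the saddle point, the reacting atoms C2, N3, N4, C9 and O6 form a ring of five atoms. What is new in the product is a five-membered ring with no formal charges: N3 now has three single bonds, O6 links C2 to C9, and C2 has become a stereocentre, drawn with one defined configuration beside the stereocentre of the side chain.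

On geometries from B3LYP-D3(BJ)/def2-SVP throughout: electronic energies in the gas phase, with barriers from the separated molecules. The barrier of this step: 9.9 kcal/mol at M06-2X/def2-TZVP; 7.0 kcal/mol at ωB97M-V/def2-TZVP; the move, -2.9 kcal/mol. Over 44 steps of the class, computed alike, that change has a median of -2.1 kcal/mol; its middle eight tenths run from -2.9 kcal/mol to -1.5 kcal/mol: this step lies at the lower edge of that span. What to allow for on a next step of this class computed alike: 0.8 kcal/mol around the barrier at M06-2X/def2-TZVP with the class's median added, as in eight of ten or more of these steps. This step's own sum, 7.8 kcal/mol, misses its barrier at ωB97M-V/def2-TZVP by 0.8 kcal/mol: within the allowance; without the median added the miss is 2.9 kcal/mol; this step is one of the 44 steps counted.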